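`N[CH:5]=[O:9].O[C:3]#[CH:4]`

Two bonds have to be made in this case, C5-C4 and O9-C3, and none is lost outright. The partners are the amide `N[CH:5]=[O:9]` and the hydroxy-substituted alkyne `O[C:3]#[CH:4]`. In the amide, C5 carries the amino group, a hydrogen and the doubly bonded oxygen O9. In the alkyne, C3 carries the hydroxyl group and C4 is the terminal carbon with its hydrogen. The product, `N[C@H:5]1[O:9][C:3](O)=[CH:4]1`, is a ring of four atoms as drawn, built from C5, O9, C3 and C4. Within it the carbonyl bond C5-O9 drops to a single bond, and the triple bond C3-C4 is drawn as a double bond. The amino group remains on C5 and the hydroxyl group remains on C3.

At the saddle point the reacting atoms form a ring of four atoms, and every bond change named above takes place within that ring. The drawn structures leave several matters open. Do the carbon-carbon and the carbon-oxygen bond close side by side, or one after the other? Where along the path does the energy reach its top? How high is that top?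

Two conventions are needed for what comes next. For the electronic description, by bond order is meant the Wiberg bond order in the IAO basis. For the energetics, the level is B3LYP-D3(BJ)/def2-SVP in the gas phase and the energies are given in electronic energy, unless something else is named; a barrier is counted from the complex of the two partners.

The path is then taken from the reactant end. At the opening point chosen for discussion, the things to look at are the two distances that must close, one between the carbonyl oxygen and the hydroxyl-bearing carbon, the other between the two carbons that carry hydrogen. In the computed path, 25% into the stretch of the path in which the bonds change, the electronic energy at B3LYP-D3(BJ)/def2-SVP in the gas phase stands at 51.4 kcal/mol above the complex of the two partners; C5-C4 is 2.61 Å long (bond order 0.07), O9-C3 is 1.70 Å long (0.49).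

The position of the energy maximum is the next matter, and the calculation locates it directly: the transition state comes at 36% of the stretch of the path in which the bonds change.

Beyond the maximum, the same two contacts are again the quantities of interest, and the reader can set their lengths and bond orders against those given above. Further toward the product, 49% into the stretch of the path in which the bonds change, the electronic energy at B3LYP-D3(BJ)/def2-SVP in the gas phase stands at 50.2 kcal/mol above the complex of the two partners; C5-C4 is 2.32 Å long (bond order 0.44), O9-C3 is 1.44 Å long (0.84).

The question of sequence can now be taken up. It is settled by following the bond orders over the whole stretch, and in this respect along the path C5-C4 lags behind O9-C3.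

What remains is the height of the climb. On the surface on which the geometries were optimised, the saddle point corresponds to a 53.4 kcal/mol barrier in electronic energy above the complex of the two partners at B3LYP-D3(BJ)/def2-SVP in the gas phase. Single-point energies on the same geometries give a 50.4 kcal/mol barrier in electronic energy above the complex of the two partners at ωB97M-V/def2-TZVP//B3LYP-D3(BJ)/def2-SVP in the gas phase.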